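`O=[C:2]=[C:7](Cl)Cl.CC(C)(C)[C:1]#[CH:4]>>CC(C)(C)[C:1]1=[CH:4][C:7](Cl)(Cl)[C:2]1=O`

`O=[C:2]=[C:7](Cl)Cl.Cl[C:1]#[CH:4]>>O=[C:2]1[C:7](Cl)(Cl)[CH:4]=[C:1]1Cl`

The two reactions drawn here belong to one class: read from left to right, each is a [2+2] cycloaddition of a ketene with an alkyne to a cyclobutenone.

One group differs between the two structures: C1 carries a tert-butyl group in the tert-butyl member and a chlorine atom in the chloro member. The rest of the drawings is common to both. The ketene partner is dichloroketene in each case: C2 is the central carbon, double-bonded to oxygen on one side and to C7 on the other, and C7 carries two chlorine atoms. The alkyne partner is terminal: C1 and C4 share the triple bond, and C4 has a hydrogen. In the tert-butyl member, the quaternary carbon of the group is attached directly to C1. Two bonds form, C7-C4 and C2-C1, and none breaks as drawn. C7-C2 drops to a single bond. C1-C4 goes from triple to double. Note for later: the group that differs sits right on a reacting atom, C1, which gains a bond. Each product is a four-membered ring ketone with one double bond in the ring. The ring runs C2, C7, C4, C1 and back to C2, with the carbonyl oxygen on C2, both chlorine atoms on C7 and the hydrogen on C4.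

A barrier means, for both members, the height above the separated molecules; the energies at both levels rest on the geometries optimised at B3LYP-D3(BJ)/def2-SVP; which barrier is the lower is said only for gaps over 1.0 kcal/mol; the numbers compared are electronic energies in the gas phase.

At M06-2X/def2-TZVP the barrier is 17.4 kcal/mol for the tert-butyl member and 23.3 kcal/mol for the chloro member: the tert-butyl member has the lower one, by 5.9 kcal/mol.

At ωB97M-V/def2-TZVP one finds a barrier of 17.2 kcal/mol for the tert-butyl member and of 23.0 kcal/mol for the chloro member; the tert-butyl member's is the lower by 5.8 kcal/mol.

The tert-butyl member's barrier moves by -0.2 kcal/mol from M06-2X/def2-TZVP to ωB97M-V/def2-TZVP, the chloro member's by -0.3 kcal/mol; taken as the chloro member's barrier less the tert-butyl member's, the gap is +5.9 kcal/mol at M06-2X/def2-TZVP and +5.8 kcal/mol at ωB97M-V/def2-TZVP, a move of 0.1 kcal/mol.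

Over 68 counted pairs, made of 57 reactions of this class, 0.6 kcal/mol is the median size of a barrier's move and 0.5 kcal/mol that of a gap's; eight of ten gaps move by 1.2 kcal/mol or less; the order that is called at M06-2X/def2-TZVP, in 56 pairs, stands at ωB97M-V/def2-TZVP in 56, is turned round in none and is too close to call in none; the count holds this pair too.

Should a further pair of this class come up, the estimate of the gap at ωB97M-V/def2-TZVP is the gap at M06-2X/def2-TZVP, to within 1.2 kcal/mol in eight cases of ten; a barrier by itself moves by 0.6 kcal/mol in the median, more than a gap (0.5 kcal/mol) but less than twice as far; what is counted is how the change of level carries through a pair, not the error of either level.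

The gap of this pair moves by 0.1 kcal/mol, which lies within the 1.2 kcal/mol of eight in ten; the tert-butyl member has the lower barrier at M06-2X/def2-TZVP and at ωB97M-V/def2-TZVP alike: the order holds.

How often such an estimate holds was counted on some computed cases of the class; for further cases it may hold less often.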